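`C[Se@:5](=[O:2])[C@:8]1(CC#N)CCCCC[CH2:1]1`

Student: How high is the barrier of this step, and what does that number come to at other levels of theory?

Tutor: Start with what sits around the reacting atoms. C8 is a ring carbon that carries the selenium, Se5, and a methylene group with a cyano group on it. Se5 bears a methyl group and the oxygen O2. Beside C8 in the ring stands C1, a ring carbon with one of its hydrogens named H1. The ring holds seven carbons, C1 and C8 among them. Here is the step as drawn: `C[Se@:5](=[O:2])[C@:8]1(CC#N)CCCCC[CH2:1]1>>C[Se:5][OH:2].N#CC[C:8]1=[CH:1]CCCCC1`.

Compare the two sides. H1-O2 forms, H1-C1 breaks and C8-Se5 breaks. C1-C8 rises to a double bond, and Se5-O2 drops to a single bond. As drawn, from left to right, this step is a selenoxide syn elimination. At the saddle point, the reacting atoms O2, H1, C1, C8 and Se5 form a ring of five atoms.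

The saddle point and the minima on both sides were optimised at B3LYP-D3(BJ)/def2-SVP, and every other level is a single point on those structures. That leaves three questions. How high is the barrier at each level? What is the energy of the reaction at each? Which way does each barrier shift, and by how much?

Here is the setting: the setting, unless another is named: electronic energy, B3LYP-D3(BJ)/def2-SVP, the gas phase, with a barrier measured from the reactant at its lowest located minimum. The optimised structures give a barrier of 13.4 kcal/mol above the reactant at its lowest located minimum, in electronic energy at B3LYP-D3(BJ)/def2-SVP in the gas phase. The first single point gives a barrier of 14.3 kcal/mol above the reactant at its lowest located minimum, in electronic energy at B3LYP/6-31G(d)//B3LYP-D3(BJ)/def2-SVP in the gas phase. The second single point yields a barrier of 15.1 kcal/mol above the reactant at its lowest located minimum, in electronic energy at PBE0-D3(BJ)/def2-SVP//B3LYP-D3(BJ)/def2-SVP in the gas phase.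

Now the two sides of the step. The optimised structures give a reaction energy that comes to -0.1 kcal/mol between the separate, relaxed molecules of the two sides, in electronic energy at B3LYP-D3(BJ)/def2-SVP in the gas phase. The first single point has a reaction energy that comes to -9.2 kcal/mol between the separate, relaxed molecules of the two sides, in electronic energy at B3LYP/6-31G(d)//B3LYP-D3(BJ)/def2-SVP in the gas phase. The second shows a reaction energy that comes to 3.0 kcal/mol between the separate, relaxed molecules of the two sides, in electronic energy at PBE0-D3(BJ)/def2-SVP//B3LYP-D3(BJ)/def2-SVP in the gas phase.

Now set each barrier beside the one from the geometry's own level. From B3LYP-D3(BJ)/def2-SVP to B3LYP/6-31G(d)//B3LYP-D3(BJ)/def2-SVP the barrier, counted from the reactant at its lowest located minimum, moves by 0.9 kcal/mol: the two values count as about the same; both barriers are in electronic energy in the gas phase. For the second single point, from B3LYP-D3(BJ)/def2-SVP to PBE0-D3(BJ)/def2-SVP//B3LYP-D3(BJ)/def2-SVP the barrier, counted from the reactant at its lowest located minimum, rises by 1.7 kcal/mol; both barriers are in electronic energy in the gas phase.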